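`O=[C:6](O)[CH:9](O)[CH:1]=[C:8](O)O`

Which bonds around C1, C6, C8 and C9 have to be made and broken in `O=[C:6](O)[CH:9](O)[CH:1]=[C:8](O)O>>O=[C:6](O)[CH:1]1[C:8](O)(O)[CH:9]1O`? Its class: steps of two public data sets, computed anew, in which bonds between the same elements form, break and change their order in the same pattern.

What is the reactant? It is an open chain of four carbons, read in the order C6, C9, C1, C8, with no ring anywhere. C6 is the carbon of a carboxylic acid group, with one doubly bonded oxygen and one hydroxy group, and its neighbour in the chain is C9. C9 carries a hydroxy group and a hydrogen. C1 carries a hydrogen and stands in a double bond to C8. C8 carries two hydroxy groups and has no hydrogen.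

What has to happen at these four carbons? Two bonds form, C9-C8 and C6-C1. One bond breaks, C9-C6. C6 is then bound to C1 in place of C9, and its two oxygens stay on it. C8-C1 drops to a single bond. Each of these changes lies between carbons; the bonds to oxygen and to hydrogen stay as drawn on both sides.

What do the reacting atoms make at the saddle point? There they form a ring of four atoms.

What is new in the product? A three-membered ring of C1, C8 and C9, the one ring drawn. C1 now bears the carboxylic acid group and its hydrogen. C8 bears its two hydroxy groups and is singly bonded to both ring neighbours. C9 bears its hydroxy group and its hydrogen. The product holds no carbon-carbon double bond.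

The geometries come from B3LYP-D3(BJ)/def2-SVP; the barriers, electronic energies in the gas phase, count from the minimum at the reactant end of the path. 75.5 kcal/mol at M06-2X/def2-TZVP, 76.9 kcal/mol at ωB97M-V/def2-TZVP: this step's barrier moves by +1.4 kcal/mol between the two. Its class, 256 steps computed alike, has a median of +0.8 kcal/mol for that change, with eight of ten from -0.4 kcal/mol to +2.1 kcal/mol: this step lies inside that span. In eight of ten or more of these steps the class's median, added to the barrier at M06-2X/def2-TZVP, gave the barrier at ωB97M-V/def2-TZVP to within 1.3 kcal/mol: on a next step of the class computed alike allow for that much. On this step itself 75.5 kcal/mol with the median added gives 76.3 kcal/mol, 0.6 kcal/mol from the 76.9 kcal/mol at ωB97M-V/def2-TZVP: within that allowance; taken as it is, the barrier at M06-2X/def2-TZVP misses that at ωB97M-V/def2-TZVP by 1.4 kcal/mol; this step is itself among the 256 steps counted.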